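`CC(C)OC(C)(C)[CH:8]=[O+:5][BH3-:1]`

On the carbonyl carbon C8 of the reactant `CC(C)OC(C)(C)[CH:8]=[O+:5][BH3-:1]` sits a quaternary carbon that bears two methyl groups and an isopropoxy group, and on the carbonyl oxygen O5 sits a boron atom, B1, that bears three hydrogens, one of them H1. The product is `CC(C)OC(C)(C)[CH2:8][O:5][BH2:1]`. As drawn, from left to right, this step is a hydride shift from boron to carbon in the Lewis adduct of a borane and a carbonyl compound. The reactant is a single molecule, an aldehyde whose oxygen is bonded to a borane unit, and its drawing places a positive formal charge on O5 and a negative formal charge on B1. The product is also a single molecule, an alkoxyborane, and its drawing places no formal charge on either atom. The new bond on the product side is C8-H1, and the bond that is gone is B1-H1. C8 and B1 are each bonded to O5, so H1 changes partner along the chain of three atoms B1, O5 and C8. C8-O5, a double bond in the reactant, drops to a single bond. C8 is the carbon of a methylene group in the product, with the former H1 and the hydrogen it carried as the aldehyde carbon. B1 keeps two hydrogens and has three bonds in the product, where it had four in the reactant. Geometries, harmonic frequencies and energies are all computed at B3LYP-D3(BJ)/def2-SVP in the gas phase; both reaction energies are taken between the reactant and the product, each at its lowest located minimum, the reactant side's energy being taken off the product side's; in this class one molecule becomes another. The electronic reaction energy of this step, -38.4 kcal/mol, becomes -35.8 kcal/mol with zero-point energy: the correction amounts to +2.6 kcal/mol. Zero-point energy is what vibrations hold even at absolute zero; no molecule is gained or lost here, so the correction reflects stiffer or softer vibrations, not more or fewer of them. Class aside, over 14,077 computed steps in which one molecule becomes another, none larger than 26 non-hydrogen atoms, 0.0 kcal/mol is the median correction, and from -0.9 kcal/mol to +1.8 kcal/mol lie four in five; so a step of no known class is estimated by its electronic reaction energy unchanged, with 1.8 kcal/mol as the margin. Set apart as this class, 253 counted steps show a median correction of +2.6 kcal/mol, with +2.1 kcal/mol to +2.8 kcal/mol for four in five; the step told here stands inside that range. For a further step of the class: add 2.6 kcal/mol to its electronic reaction energy to obtain the one with zero-point energy; margin 0.5 kcal/mol, as far as that range reaches from the median; the two margins come from how far the corrections scatter; the error of the level itself is in neither. Here the rule by the count of molecules leaves -38.4 kcal/mol as it stands, and the calculation gives -35.8 kcal/mol: a gap of 2.6 kcal/mol, outside that rule's margin of 1.8 kcal/mol. With the class's median, -38.4 kcal/mol plus 2.6 kcal/mol, the estimate for this step, -35.8 kcal/mol, meets the computed value to the tenth; the nearer estimate is the class's.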